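The forecaster thought at once of a ring closure: it pictured the two outer carbons of a four-carbon chain meeting to give a four-membered ring.

What do the drawn structures show? The reactant is `C[C:7](/[C:6](N)=[CH:3]/N)=[C:9](/C)N` and the product is `C[C:7]1=[C:6](N)[CH:3](N)[C:9]1(C)N`. The chain runs C9, C7, C6, C3. In the reactant two double bonds are drawn, one between C7 and C9 and one between C6 and C3. The new bond C9-C3 forms and gives a ring of four atoms. C6-C3 drops to a single bond. C7-C9 drops to a single bond. C6-C7 rises to a double bond. No bond breaks. Amino groups stand on C9, C6 and C3, and methyl groups on C9 and C7.

How high did the forecaster expect the barrier to be? The forecaster reasoned that the amino groups push electron density into the chain, and it reasoned that this should make the closure somewhat easier. The forecaster argued that the same groups should also steady the open reactant. The two methyl groups were expected to add something back to the cost. The forecaster assumed a customary value for closures of this kind and expected the two effects to change it by small amounts.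

Where did it expect the transition state to lie? The forecaster judged that a four-membered product should be costly, so the closure should be uphill. The forecaster inferred that the transition state would therefore look like the product, and that the forming bond should be fairly short there.

What does the saddle point look like? The calculation gives C9-C3 at 2.17 Å at the transition state. For what comes next, charges are IAO charges and bond orders are Wiberg bond orders in the IAO basis, at B3LYP-D3(BJ)/def2-SVP on the data set's geometries. The calculation gives a C9-C3 bond order of 0.44 at the transition state, and on its progress: C9-C3 has made 44% of its change in bond order. Around the ring the calculation finds a C6-C3 bond order of 1.22, a C6-C7 bond order of 1.50 and a C7-C9 bond order of 1.20. On the two carbons that meet, the calculation puts -0.10 e on C3 and 0.11 e on C9.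

How high is the climb? As a convention, energies are given in electronic energy at B3LYP-D3/TZVP in the gas phase, unless something else is named, and a barrier is counted from the reactant as the data set optimised it on its own. The saddle point and the energies, at B3LYP-D3/TZVP, come from the RGD1 data set, which assigned the saddle point to this reaction with a trained classifier and reports no path followed from it at a DFT level; ours, on the data set's geometries, are the bond orders and charges, at B3LYP-D3(BJ)/def2-SVP. The calculation gives a barrier in electronic energy at B3LYP-D3/TZVP in the gas phase (above the reactant as the data set optimised it on its own) that comes to 30.0 kcal/mol. Between the two sides it gives a reaction energy in electronic energy at B3LYP-D3/TZVP in the gas phase (between the molecules of the two sides, each as the data set optimised it on its own) that comes to 12.0 kcal/mol. For the way back it gives a reverse barrier of 18.0 kcal/mol in electronic energy at B3LYP-D3/TZVP in the gas phase (above the product as the data set optimised it on its own).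

What became of the forecast? On the length of the new bond: the blind forecast of 2.15 Å for C9-C3 at the transition state came out 0.02 Å too short, which counts as a hit. On the position of the saddle point: the blind forecast that the transition state would be late does not hold: the saddle point is central. On the barrier: the blind forecast of 38.0 kcal/mol for the barrier in electronic energy at B3LYP-D3/TZVP in the gas phase (above the reactant as the data set optimised it on its own) came out 8.0 kcal/mol too high.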